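Start with the structures as drawn. The hydroxy member is `C[CH:9](C)[C:6](=O)/[C:1](O)=[CH:3]/O` and the methyl member is `C/[CH:3]=[C:1](\O)[C:6](=O)[CH:9](C)C`. In each, the isopropyl carbon C9 is bonded to the carbonyl carbon C6, C6 is bonded to C1, and C1 carries a hydroxy group and a double bond to C3. The one group that varies sits directly on C3, an atom that receives a new bond. C3 also carries one hydrogen in each member.

Set the reactant beside the product, `C[CH:9](C)[C@@H:3](O)[C:1](O)=[C:6]=O` or `C[C@@H:3]([C:1](O)=[C:6]=O)[CH:9](C)C`. C9-C3 forms. C9-C6 breaks. C6-C1 rises to a double bond, which leaves C6 as the middle carbon of a ketene. C1-C3 drops to a single bond. The four reacting atoms C9, C6, C1 and C3 make a ring of four at the saddle point.

What would a chemist say from the drawings alone? The forecaster pictured the migrating isopropyl carbon as bridged between C6 and C3 and somewhat negative. It reasoned that C3 would have to accept this carbon. A hydroxy group on C3 was expected to feed its lone pair into the double bond, and the forecaster thought that this would leave C3 unwilling to take the incoming group. The forecaster argued that the hydroxy reactant would also have extra conjugation to give up as C3 becomes tetrahedral. Methyl was expected to donate only weakly and to cost little conjugation. The forecaster concluded that the methyl member should have the barrier below the other, by a moderate margin.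

Now the energies are needed, and first their convention: the level is B3LYP-D3/TZVP in the gas phase and the energies are given in electronic energy, unless something else is named; a barrier is counted from the reactant as the data set optimised it on its own. The energies are the RGD1 data set's own, at B3LYP-D3/TZVP; the set assigned each saddle point to its reaction with a trained classifier and reports no path followed from any of them at a DFT level; bond orders and charges are ours, at B3LYP-D3(BJ)/def2-SVP on the data set's geometries.

On which member has the barrier below the other: the blind forecast that the methyl member would have the lower barrier does not hold: the barrier in electronic energy at B3LYP-D3/TZVP in the gas phase (above the reactant as the data set optimised it on its own) for the hydroxy member, 77.5 kcal/mol, is lower than that for the methyl member, 91.8 kcal/mol. From one member to the other, the calculation gives the difference directly: the barrier in electronic energy at B3LYP-D3/TZVP in the gas phase (above the reactant as the data set optimised it on its own) of the hydroxy member lies 14.3 kcal/mol below that of the methyl member. On the size of the gap: the blind forecast of 3.0 kcal/mol for the gap by which the methyl member would lie below the other, both barriers taken in electronic energy at B3LYP-D3/TZVP in the gas phase (above the reactant as the data set optimised it on its own), came out 17.3 kcal/mol too large.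

Next, the saddle points themselves. A word on the yardstick: the bond orders are of Wiberg's kind, in the IAO basis, at B3LYP-D3(BJ)/def2-SVP on the data set's geometries. The varied group sits on C3. The bond to ask about is C9-C3, and then its counterpart C9-C6. For these two bonds the calculation finds that the two members are about the same in the mean share of their change in bond order that the two forming and breaking bonds have made, the share of its change in bond order that C9-C3 has made, the share of its change in bond order that C9-C6 has made and the synchronicity, all at the transition state. On where the saddle point lies between the two sides: the transition state is central in both members.

What remains is the product side of each step, where the calculation finds that the reaction energy in electronic energy at B3LYP-D3/TZVP in the gas phase (between the molecules of the two sides, each as the data set optimised it on its own) for the methyl member, 25.4 kcal/mol, is higher than that for the hydroxy member, 18.8 kcal/mol.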